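In `C[C:3]1(C)[O:9][CH:8]=[C:2]1c1ccc([N+](=O)[O-])cc1>>C[C:3](C)=[C:2](c1ccc([N+](=O)[O-])cc1)[CH:8]=[O:9]`, two methyl groups sit on C3, a phenyl ring with a nitro group para to its point of attachment sits on C2, and C8 bears one hydrogen. C3 has no hydrogen: its four bonds go to the two methyl carbons, to O9 and to C2. O9 carries nothing beyond its bonds to C3 and to C8. The nitro group is bonded to none of the atoms that react, and the phenyl ring stands between it and C2. The reactant is a four-membered ring of three carbons and one oxygen, and it holds one carbon-carbon double bond. That double bond joins C8 to C2. Of the two carbons bonded to O9, C3 is the saturated one and C8 the unsaturated one. The one bond that breaks is O9-C3, the link between the ring oxygen and the carbon with the two methyl groups, and the ring opens there. In the same step C8-C2 drops to a single bond, while O9-C8 rises to a double bond and C2-C3 rises to a double bond. The product is an open chain, an unsaturated aldehyde with C8 as the aldehyde carbon.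

This reaction's class has a card (a summary in numbers, counted over reactions of one class), which rests on 58 reactions of our own computing; each is, as drawn, a four-electron ring opening of a 2H-oxete; they all start from 2H-oxete, 3-methyl-2H-oxete, or a 2,2-dimethyl-2H-oxete with a group at position 3. A barrier counts from the minimum at the reactant end of the path; all energies are electronic, at ωB97M-V/def2-TZVP//B3LYP-D3(BJ)/def2-SVP in the gas phase. The barriers on the card centre on a median of 27.9 kcal/mol and, for eight of ten, stay between 25.6 kcal/mol and 30.1 kcal/mol. Estimating each member by the median of all the others gives a mean absolute error of 1.4 kcal/mol, and 76% of the members come out within two kcal/mol. For this reaction the estimate, the median of the other members, is 28.0 kcal/mol. Computed for this reaction itself, the barrier is 27.6 kcal/mol. Against the card's middle eight tenths this barrier lies inside the span. At 0.4 kcal/mol too high, the estimate's miss is smaller than the card's mean error of 1.4 kcal/mol. At the saddle point, O9-C3 spans 2.06 Å to 2.12 Å over the card's middle eight tenths, is estimated at 2.09 Å and calculated at 2.10 Å.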